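What has to be made and broken between the labelled atoms is read from `Cc1cc[c:1]([N:9]=[N+:4]=[N-:8])[n:7]n1>>Cc1cc[c:1]2[n:9][n:4][n:8][n:7]2n1`. As drawn, from left to right, this step is an azide-tetrazole ring closure. One bond forms, N7-N8, and none breaks. The reactant `Cc1cc[c:1]([N:9]=[N+:4]=[N-:8])[n:7]n1` is a pyridazine, a six-membered ring with two adjacent nitrogen atoms, of which N7 is one. C1 is the ring carbon bonded to N7, and it carries the azide chain through N9. Along that chain, N9 is bonded to the central nitrogen N4, which bears a positive formal charge, and N4 is bonded to the terminal nitrogen N8, which bears a negative one. N7 carries no substituent. A methyl group stands on the ring carbon bonded to the second ring nitrogen. In the product `Cc1cc[c:1]2[n:9][n:4][n:8][n:7]2n1`, N8 is bonded to N7, and C1, N9, N4, N8 and N7 make up a five-membered ring of one carbon and four nitrogen atoms. This ring shares C1 and N7 with the six-membered ring, and C1-N9 and N4-N8 both stand in it. The product carries no formal charges. Barriers are heights above the reactant at its lowest located minimum; every barrier here is an electronic energy at B3LYP-D3(BJ)/def2-SVP; no structure was relaxed in a solvent model: each such model acts on the gas-phase geometries as they are. This step has a barrier of 18.0 kcal/mol in the gas phase and one of 17.9 kcal/mol in a conductor-like polarizable continuum model of acetonitrile; that makes a shift of -0.1 kcal/mol. Among the steps counted for the class, 414 in all, eight of ten shifts lie from -1.8 kcal/mol to -0.5 kcal/mol, around a median of -1.2 kcal/mol; this step is one of the counted; it lies above that span. If a further step of this class is in question, to get the barrier in the conductor-like model of acetonitrile, take 1.2 kcal/mol off the one in the gas phase; the margin on that is 0.7 kcal/mol (so far does the span reach from its median); the margin speaks of the shift alone and leaves open whether the continuum model is right; at 0.7 kcal/mol the margin is over half of the median's 1.2 kcal/mol: the rule says which way the barrier shifts rather than how far. For the step at hand, 18.0 kcal/mol less 1.2 kcal/mol gives 16.8 kcal/mol; the barrier computed in the conductor-like model of acetonitrile is 17.9 kcal/mol, and that leaves 1.1 kcal/mol, outside the margin; the barrier in the gas phase, left as it is, lies 0.1 kcal/mol from the value computed in the conductor-like model of acetonitrile: nearer than the rule's estimate.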